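`C[Si](C)(C)O[C:4]1=[C:5](C#N)[C@@H:2]2O[C@H:7]1[CH:3]=[CH:6]2>>C[Si](C)(C)O[C:4]#[C:5]C#N.o1[cH:2][cH:6][cH:3][cH:7]1`

`COc1ccccc1[C:4]1=[C:5](C#N)[C@H:2]2O[C@@H:7]1[CH:3]=[CH:6]2>>COc1ccccc1[C:4]#[C:5]C#N.o1[cH:2][cH:6][cH:3][cH:7]1`

The pair shown is made of two reactions of a single class: from left to right as drawn, a retro-Diels-Alder loss of an alkyne from a 7-oxanorbornadiene to a furan each time.

Same in the trimethylsiloxy member and the 2-methoxyphenyl member: a ring of six carbons, bridged by one oxygen between C2 and C7, with a cyano group on C5. On the left-hand side each member is one bicyclic molecule, with double bonds at C4-C5 and C6-C3. On the right-hand side stand two separate molecules. One is furan, made of C2, C6, C3, C7 and the bridging oxygen. The other is an alkyne, made of C4 and C5 and the groups they carry.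

The bond changes are the same for both members. C2-C5 breaks. C7-C4 breaks. No bond joins a new pair of atoms on the right-hand side; the new features are bonds of changed order. C4-C5 rises to a triple bond. C2-C6 rises to a double bond. C3-C7 rises to a double bond. C6-C3 drops to a single bond.

The one changed group is on C4. The trimethylsiloxy member has a trimethylsiloxy group there, bonded through its oxygen. The 2-methoxyphenyl member has a 2-methoxyphenyl group there, bonded through a ring carbon. On the left-hand side this group stands directly on an atom whose bonds change. On the right-hand side it is on the alkyne, at the C4 end of the triple bond, and the furan carries none of it.

Either member's reaction energy is a difference between the separate, relaxed molecules of the two sides: right-hand side less left-hand side; only the medium changes; the reaction energies stay electronic and at B3LYP-D3(BJ)/def2-SVP; reactants and products keep their gas-phase structures, and the solvent model is applied to these in a single-point calculation; a difference of 1.0 kcal/mol or less is too close to call; above that, the lower reaction energy is the more negative or less positive one.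

In the gas phase, 18.7 kcal/mol is computed as the reaction energy of the trimethylsiloxy member, 13.8 kcal/mol as that of the 2-methoxyphenyl member; the 2-methoxyphenyl member's reaction energy is the lower of the two, by 4.9 kcal/mol.

For the reaction energy in a conductor-like polarizable continuum model of toluene the calculation returns 17.7 kcal/mol for the trimethylsiloxy member and 13.8 kcal/mol for the 2-methoxyphenyl member; the difference comes to 3.9 kcal/mol, and the lower value belongs to the 2-methoxyphenyl member.

Run the 2-methoxyphenyl member's reaction forwards and the trimethylsiloxy member's backwards, on paper: the energy of that exchange is the 2-methoxyphenyl member's reaction energy less the trimethylsiloxy member's.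

As the medium changes, the trimethylsiloxy member's reaction energy shifts by -1.0 kcal/mol, the 2-methoxyphenyl member's by 0.0 kcal/mol; the difference was -4.9 kcal/mol and becomes -3.9 kcal/mol: a change of 1.0 kcal/mol.

The count for this class covers 202 pairs built from 157 reactions: a pair's difference changes by a median of 0.2 kcal/mol, against 0.6 kcal/mol for a reaction energy alone, both as sizes; in eight pairs out of ten the change is 0.4 kcal/mol or less; a lower member is named in the gas phase in 108 pairs; in the conductor-like model of toluene that member stays lower in 101, gives way in none, and the call is too close in 7; that count includes this pair.

On a further pair from this class, the difference in the gas phase is kept as the estimate in the conductor-like model of toluene, with 0.4 kcal/mol either way covering eight cases out of ten; in 101 of the 108 ranked pairs the lower member stays the same; one reaction energy alone shifts by 0.6 kcal/mol in the median, at least double the 0.2 kcal/mol of a difference; agreement between the two settings is counted; the accuracy of the continuum model is a separate matter.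

For this pair the rule is off by 1.0 kcal/mol, a miss outside the 0.4 kcal/mol that covers eight pairs in ten; and the 2-methoxyphenyl member keeps the lower reaction energy from the gas phase to the conductor-like model of toluene.

How often such an estimate holds was counted on some computed cases of the class; for further cases it may hold less often.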